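`C/[N:4]=[CH:7]/[C:2](C1CCC1)=[C:6](C)[CH3:8]>>C[NH:4]/[CH:7]=[C:2](/C1CCC1)[C:6](C)=[CH2:8]`

`C/[N:4]=[CH:7]/[C:2](Cl)=[C:6](C)[CH3:8]>>C[NH:4]/[CH:7]=[C:2](/Cl)[C:6](C)=[CH2:8]`

The pair shown is made of two reactions of a single class: from left to right as drawn, a [1,5] sigmatropic shift of hydrogen from a methyl group, cis to the imine carbon and facing the lone pair of nitrogen, to the nitrogen of a 1-azadiene, giving a dienamine each time.

The cyclobutyl member and the chloro member share one reacting chain of five atoms, N4, C7, C2, C6 and C8, and one reacting hydrogen, H8. On the left-hand side of each stands an azadiene, in which N4 carries a methyl group and C8 is the carbon of a methyl group on C6. On the right-hand side of each stands a dienamine, in which N4 carries the former H8 as well as its methyl group and C8 is a methylene end. The right-hand side has the new bond H8-N4, and H8-C8 is lost. Along the chain, C8-C6 rises to a double bond and C2-C7 rises to a double bond, while C6-C2 drops to a single bond and C7-N4 drops to a single bond. The one group that differs between the members stands on C2, the middle atom of the chain, on both sides. The cyclobutyl group is a saturated ring of four carbon atoms, bonded through one of them; the chloro member has a single chlorine atom in its place. C2 is thus itself an atom whose bonds change: on the left-hand side it is double-bonded to C6, on the right-hand side to C7. H8-N4 and H8-C8 lie further off, with C2 next to neither N4 nor C8.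

A reaction energy is, for both members, the difference between the reactant and the product, each at its lowest located minimum, left-hand side subtracted from right-hand side; the four numbers rest on the structures optimised at B3LYP-D3(BJ)/def2-SVP; lower means further towards the negative; at 1.0 kcal/mol or less apart, two reaction energies are too close to call; neither the kind of energy nor the medium changes: each number is an electronic reaction energy in the gas phase.

The cyclobutyl member's reaction energy at B3LYP-D3(BJ)/def2-SVP amounts to 1.5 kcal/mol, the chloro member's to 4.1 kcal/mol; the two differ by 2.6 kcal/mol, with the cyclobutyl member the lower.

At B3LYP-D3(BJ)/def2-TZVP the cyclobutyl member shows a reaction energy of 1.4 kcal/mol, the chloro member one of 3.7 kcal/mol; the two differ by 2.3 kcal/mol, with the cyclobutyl member the lower.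

The difference, the chloro member's reaction energy less the cyclobutyl member's, is what a formal exchange would cost or give: the chloro member's reaction forwards together with the cyclobutyl member's backwards.

The cyclobutyl member's reaction energy shifts by -0.1 kcal/mol between B3LYP-D3(BJ)/def2-SVP and B3LYP-D3(BJ)/def2-TZVP; the chloro member's shifts by -0.4 kcal/mol; the difference was +2.6 kcal/mol and becomes +2.3 kcal/mol: a change of 0.3 kcal/mol.

Within the class (57 counted pairs from 46 reactions), the median sizes are 0.3 kcal/mol for the shift of a reaction energy and 0.2 kcal/mol for the change of a difference; in eight pairs out of ten the change stays at 0.8 kcal/mol or less; 50 pairs can be ranked at B3LYP-D3(BJ)/def2-SVP, and at B3LYP-D3(BJ)/def2-TZVP the ranking is unchanged in 46, reversed in none and lost, as too close, in 4; this pair was itself counted.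

Looking ahead to the next pair of this class, take the difference at B3LYP-D3(BJ)/def2-TZVP to be its value at B3LYP-D3(BJ)/def2-SVP: within 0.8 kcal/mol of that value eight times out of ten; in 46 of the 50 ranked pairs the lower member stays the same; one reaction energy alone shifts by 0.3 kcal/mol in the median, more than the 0.2 kcal/mol of a difference but short of double; what is measured is the change of level, not the error of either level.

This pair's own difference changes by 0.3 kcal/mol between the two settings, within the rule's 0.8 kcal/mol; the cyclobutyl member stays the lower member, at B3LYP-D3(BJ)/def2-SVP and at B3LYP-D3(BJ)/def2-TZVP.

How often such an estimate holds was counted on some computed cases of the class; for further cases it may hold less often.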